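`CC(=O)N(C)[C:6]1=[CH:9][CH:8]=[CH:3][C@@:5]1(C)[CH:2]=O>>CC(=O)N(C)[C:6]1=[C:5](C)[C@H:3]([CH:2]=O)[CH:8]=[CH:9]1`

`C[C@@:5]1([CH:2]=O)[CH:3]=[CH:8][CH:9]=[C:6]1Cl>>C[C:5]1=[C:6](Cl)[CH:9]=[CH:8][C@H:3]1[CH:2]=O`

Taken from left to right as drawn, each of the two reactions is a [1,5]-sigmatropic shift of an acyl group around a cyclopentadiene ring.

Both reactions share one five-membered carbon ring, made up of C5, C6, C9, C8 and C3, with a methyl group on C5 and a formyl group whose carbon is C2. On the left-hand side of each reaction, C5 is the saturated ring atom, bearing the methyl group and the formyl group. On the right-hand side, C3 is the saturated ring atom, bearing the formyl group and a hydrogen. The right-hand side has the bond C2-C3, which forms, and has lost C2-C5, which breaks. C5-C6 and C8-C9 each rise to a double bond. C3-C8 and C9-C6 each drop to a single bond. The one changed group stands on C6: an acetyl(methyl)amino group, attached through its nitrogen, in the acetyl(methyl)amino member, and a chlorine atom in the chloro member. On both sides C6 is an atom whose bonds change, as an end of C5-C6 and of C9-C6. On the left-hand side C6 is next to C5, the atom holding C2-C5. On the right-hand side C6 is two ring bonds from C3, the atom holding C2-C3, with C5 between them.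

A difference of 1.0 kcal/mol or less is too close to call; above that, the lower reaction energy is the more negative or less positive one; reactants and products keep their gas-phase structures, and the solvent model is applied to these in a single-point calculation; the level B3LYP-D3(BJ)/def2-SVP and electronic energy are common to the four reaction energies; both reaction energies are defined alike: the difference between the reactant and the product, each at its lowest located minimum, with the left-hand side subtracted.

In the gas phase the acetyl(methyl)amino member shows a reaction energy of -0.7 kcal/mol, the chloro member one of -1.4 kcal/mol; the two differ by 0.7 kcal/mol: too close to call.

For the reaction energy in a conductor-like polarizable continuum model of acetonitrile the calculation returns 0.3 kcal/mol for the acetyl(methyl)amino member and -1.7 kcal/mol for the chloro member: the chloro member is lower in reaction energy by 2.0 kcal/mol.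

The difference, the chloro member's reaction energy less the acetyl(methyl)amino member's, is itself a reaction energy: that of a formal exchange, the chloro member's reaction run forwards and the acetyl(methyl)amino member's run backwards.

Between the gas phase and the conductor-like model of acetonitrile the shifts in reaction energy are +1.0 kcal/mol for the acetyl(methyl)amino member, -0.3 kcal/mol for the chloro member: the difference goes from -0.7 kcal/mol to -2.0 kcal/mol, a change of 1.3 kcal/mol.

In this class, where 126 pairs of 121 reactions are counted, signs aside, the median is 0.3 kcal/mol for a reaction energy's shift and 0.2 kcal/mol for a difference's change, and 0.6 kcal/mol bounds the change in eight pairs out of ten; a lower member can be named in the gas phase in 60 pairs: in the conductor-like model of acetonitrile the same member is lower in 53, the other in none, and the call is too close in 7; the pairs counted for the class include this pair.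

On a further pair from this class, carry the difference in the gas phase over unchanged; eight times out of ten the difference in the conductor-like model of acetonitrile lies within 0.6 kcal/mol of that; of the 60 ranked pairs the ranking survives in 53; a difference changes by 0.2 kcal/mol in the median, a reaction energy on its own shifts by 0.3 kcal/mol: more, though not twice as much; agreement between the two settings is counted; the accuracy of the continuum model is a separate matter.

This pair's own difference changes by 1.3 kcal/mol between the two settings, outside the rule's 0.6 kcal/mol; the call is too close in the gas phase; in the conductor-like model of acetonitrile the lower reaction energy belongs to the chloro member.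

How often such an estimate holds was counted on some computed cases of the class; for further cases it may hold less often.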